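`[NH:6]([c:5]1c(n(c2css[c:3]-21)-c1ccc(OC)cc1OC)=O)[C:7]([C:4](F)([F:2])F)=[O:1]`

The moving part of this molecule is the bond C7-N6, which joins the trifluoroacetyl carbonyl to the nitrogen on ring carbon C5: `[NH:6]([c:5]1c(n(c2css[c:3]-21)-c1ccc(OC)cc1OC)=O)[C:7]([C:4](F)([F:2])F)=[O:1]`. What happens here is a rotation about the bond from carbon to nitrogen in an N-aryl amide. Atom N6 carries H6, and C5 stands next to the lactam carbonyl of the ring. Energies and structures rest on OrbMol v2 (a neural network potential).

The forecaster read the start as the strained, less common form of a secondary amide, with H6 beside O1, and the end as the usual form, with the nitrogen substituent on the side of the carbonyl oxygen. In the start the bulky trifluoromethyl group seemed pushed toward the ring, where it clashed with the lactam oxygen or with C3, and the ring seemed likely to twist out of plane and lose conjugation. In the end form H6 could point toward the lactam oxygen in a weak hydrogen bond, O1 could lie near the ring sulfur, and the trifluoromethyl group sat clear of the ring, which argued for a clearly downhill change. The forecaster judged the barrier from the strained start to be modest: the electron-withdrawing acyl group strengthened the amide resonance, the leak of the nitrogen lone pair into the ring weakened it a little, and relief of strain helped. At the saddle the forecaster pictured the nitrogen lone pair out of conjugation with the carbonyl and the nitrogen pyramidalised. The axis was then taken to stretch, with the electron-poor carbonyl carbon keeping it fairly long.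

The calculation follows the turn from the first minimum to the second minimum. The side of O1 is held by H6 in the first minimum and by C5 in the second minimum. The dihedral angle O1-C7-N6-H6 reads 67° at the saddle, against about -5° in the first minimum and about 180° in the second minimum. In the first minimum the torsion O1-C7-N6-C5 is about -160°, at the transition state -64°, in the second minimum about 0°. At the transition state both groups on N6 lean toward O1, one on each face of the carbonyl plane. C7-N6 reads 1.44 Å at the saddle, against 1.37 Å in the first minimum and 1.34 Å in the second minimum. For the axis at the saddle point the guess, 1.44 Å, equals what was computed. The sum of the three bond angles at N6 reads about 340° at the saddle, against 356° in the first minimum and 360° in the second minimum. C7-O1 is 1.20 Å in the first minimum, 1.19 Å at the transition state and 1.21 Å in the second minimum. A turn about C5-N6 comes with the motion, and at the transition state the departure from flat about C5-N6 comes to about 35°; it is about 40° in the first minimum and about 5° in the second minimum. A turn about C7-C4 comes with the motion, and in the first minimum the torsion N6-C7-C4-F2 is about 5°, at the saddle point -43°, in the second minimum about 110°.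

Gas-phase electronic energy is meant, measured from the starting form. The calculation places a saddle point 12.7 kcal/mol above the start. The path began from one starting conformer. For the barrier the guess was 10.5 kcal/mol, 2.2 kcal/mol too low. Just one of the two paths over the top was computed. Counted from the start, the final form is 10.1 kcal/mol lower. For the end minus the start the forecast was -7.0 kcal/mol, 3.1 kcal/mol too high. The second minimum faces a return barrier of 22.8 kcal/mol. The potential was built to copy ωB97M-V with def2-TZVPD.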